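`Br[c:7]1[cH:8][cH:5]o[cH:6]1.COC(=O)[C:1](Cl)=[CH2:4]`

Student: How far does the barrier of this cycloaddition depend on the level at which I evaluate it?

Start with the bonds. Two new bonds have to be made: C5-C4 forms and C6-C1 forms. They join `Br[c:7]1[cH:8][cH:5]o[cH:6]1` to `COC(=O)[C:1](Cl)=[CH2:4]`, and the result is `COC(=O)[C@@:1]1(Cl)[C@@H:6]2O[C@@H:5]([CH:8]=[C:7]2Br)[CH2:4]1`. C5 and C6 are the two ring carbons next to the furan oxygen. C4 is the methylene end of the alkene, and C1 carries both the chlorine and the ester group. Inside the furan, C5-C8 drops to a single bond and C7-C6 drops to a single bond, while C8-C7 rises to a double bond, with the bromine still on C7. In the alkene, C4-C1 drops to a single bond. At the saddle point the reacting atoms form a ring of six atoms, and the arrangement is endo, with the ester partner s-cis.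

The saddle point and the minima on both sides were optimised at B3LYP-D3(BJ)/def2-SVP in the gas phase. Every other level is a single point on those structures. Before any energy comes the convention: unless something else is named, an energy here is an electronic energy at B3LYP-D3(BJ)/def2-SVP in the gas phase, and a barrier is counted from the separated molecules.

What does each change of level do to the barrier? Which way does it go, and by how much? Take the levels by name, starting with the two that share the name of the geometry's own level apart from the added term. To begin, going from B3LYP-D3(BJ)/def2-SVP to B3LYP/6-31G(d)//B3LYP-D3(BJ)/def2-SVP, in electronic energy in the gas phase, raises the barrier, counted from the separated molecules, by 10.3 kcal/mol. With the other basis set, going from B3LYP-D3(BJ)/def2-SVP to B3LYP/def2-SVP//B3LYP-D3(BJ)/def2-SVP, in electronic energy in the gas phase, raises the barrier, counted from the separated molecules, by 10.9 kcal/mol. Keeping the added term and exchanging the basis set alone, going from B3LYP-D3(BJ)/def2-SVP to B3LYP-D3(BJ)/6-31G(d)//B3LYP-D3(BJ)/def2-SVP, in electronic energy in the gas phase, moves the barrier, counted from the separated molecules, by 0.7 kcal/mol, which counts as about the same. Now the remaining two names. For the one, going from B3LYP-D3(BJ)/def2-SVP to PBE0-D3(BJ)/def2-SVP//B3LYP-D3(BJ)/def2-SVP, in electronic energy in the gas phase, lowers the barrier, counted from the separated molecules, by 3.1 kcal/mol. For the other, going from B3LYP-D3(BJ)/def2-SVP to ωB97X-D/def2-SVP//B3LYP-D3(BJ)/def2-SVP, in electronic energy in the gas phase, raises the barrier, counted from the separated molecules, by 3.6 kcal/mol.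

With the shifts in hand, how high is the barrier itself at each level? Across the whole set, the barrier in electronic energy above the separated molecules in the gas phase, always with the saddle point and the minima on both sides as optimised at B3LYP-D3(BJ)/def2-SVP, comes to 13.1 kcal/mol at B3LYP-D3(BJ)/def2-SVP, 23.4 kcal/mol at B3LYP/6-31G(d), 24.0 kcal/mol at B3LYP/def2-SVP, 12.5 kcal/mol at B3LYP-D3(BJ)/6-31G(d), 10.0 kcal/mol at PBE0-D3(BJ)/def2-SVP and 16.7 kcal/mol at ωB97X-D/def2-SVP.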